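`COc1cccc([C@@H:4]2[CH:6]=[CH:8][CH2:2][S@:1](=O)[O:5]2)c1`

Start with the ring in which the bonds change: you have six atoms to follow, S1, O5, C4, C6, C8 and C2, closed in the one molecule on the left of `COc1cccc([C@@H:4]2[CH:6]=[CH:8][CH2:2][S@:1](=O)[O:5]2)c1>>COc1cccc(/[CH:4]=[CH:6]\[CH:8]=[CH2:2])c1.O=[S:1]=[O:5]`. The step drawn here, read from left to right, is a retro-hetero-Diels-Alder loss of sulfur dioxide from a sultine to a diene.

What do you have on each side? On the left stands a single cyclic molecule, the sultine, with C8-C6 drawn as its one double bond in the ring. S1 carries a second oxygen outside the ring, drawn doubly bonded. On the right stand two molecules: the open-chain diene and sulfur dioxide.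

Which bonds are gone? Two break, C2-S1 and C4-O5, and the ring opens at both. S1 and O5 end up in sulfur dioxide, where O5-S1 rises to a double bond.

And what is new on the product side? C2-C8 rises to a double bond, C6-C4 rises to a double bond, and C8-C6 drops to a single bond. These three pairs of atoms were already bonded in the ring, so the chain of four carbons, C4 to C2, stays in one piece.

What sits at the reacting atoms? C4 bears a phenyl ring with a methoxy group meta to that attachment, and C2 is a methylene on both sides, ending as the open end of the diene. C4 and S1 each have a configuration drawn on the left. On the right, the aryl ring and C8 are drawn cis across C6-C4.

Everything here is at B3LYP-D3(BJ)/def2-SVP in the gas phase, the geometries and harmonic frequencies too; both reaction energies are differences between the separate, relaxed molecules of the two sides, product side less reactant side; the class is one in which one molecule becomes two; each species counts as an ideal gas at 1 atm, 298.15 K. The correction of this step is -16.3 kcal/mol: its reaction energy is 12.8 kcal/mol in electronic energy and -3.5 kcal/mol in free energy. One molecule ends as two, so vibration has turned into free motion: the entropy term alone comes to -14.2 kcal/mol; beside the entropy term stands -2.1 kcal/mol of zero-point energy and thermal enthalpy. Whatever the class, over 8,144 computed steps in which one molecule becomes two, the largest with 24 non-hydrogen atoms, around a median of -15.1 kcal/mol, four in five of the corrections lie from -17.1 kcal/mol to -13.3 kcal/mol; without a class to go by, the estimate is the electronic reaction energy less 15.1 kcal/mol, give or take 2.0 kcal/mol. The margin is too narrow for some kinds of splitting, though, which take off about 18 kcal/mol. For the 326 steps counted in this class alone the correction has a median of -16.3 kcal/mol and spans -17.0 kcal/mol to -15.7 kcal/mol in four cases of five; this step's own correction lies inside that range. The class's rule gives a further step's reaction energy in free energy as its electronic reaction energy less 16.3 kcal/mol, give or take 0.7 kcal/mol, that range's farthest reach from its median; it is the correction's spread that the margin measures: how accurate the reaction energy is at this level is another matter. The coarser rule, worked on this step, gives -2.3 kcal/mol where the calculation has -3.5 kcal/mol: 1.2 kcal/mol apart, inside the coarser rule's margin of 2.0 kcal/mol. The class's rule on this step: 12.8 kcal/mol less 16.3 kcal/mol gives -3.5 kcal/mol, which is the computed value to the tenth; the nearer estimate is the class's. The def2-SVP basis is too small for the bonds of oxidised sulfur. With the geometries unchanged, a better level, ωB97M-V/def2-TZVP, gives this step an electronic reaction energy of +7.3 kcal/mol.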